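`N#Cc1ccc([C@@H:4]2[CH2:9][C:7](=O)[CH2:5]2)cc1`

What changes in the splitting of a four-membered ring ketone when the methyl group on its aryl ring is replaced by a cyano group?

Two bonds have to break, C9-C4 and C5-C7. C9-C7 rises to a double bond, and C4-C5 rises to a double bond. The ring opens into two molecules: C7 leaves with C9, and C4 leaves with C5, still holding the aryl ring. For the cyano member the labelled reaction is `N#Cc1ccc([C@@H:4]2[CH2:9][C:7](=O)[CH2:5]2)cc1>>N#Cc1ccc([CH:4]=[CH2:5])cc1.O=[C:7]=[CH2:9]`.

The two reactants are `N#Cc1ccc([CH:4]2[CH2:9][C:7](=O)[CH2:5]2)cc1` and `Cc1ccc([CH:4]2[CH2:9][C:7](=O)[CH2:5]2)cc1`. The group that differs stands at the para position of the phenyl ring carried by C4. It sits on no reacting atom; C4, the carbon holding that ring, is one that loses a bond. That leaves three questions. How high is the barrier in each member? Which of the two breaking bonds has come further at each transition state? Where does each step end?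

Take the energies to begin with. Barriers are counted from the reactant at its lowest located minimum; unless something else is named they are given in electronic energy, in the gas phase, at ωB97M-V/def2-TZVP//B3LYP-D3(BJ)/def2-SVP. Now set the two members side by side. Going from the 4-methylphenyl member to the 4-cyanophenyl member raises the barrier in electronic energy above the reactant at its lowest located minimum at ωB97M-V/def2-TZVP//B3LYP-D3(BJ)/def2-SVP in the gas phase by 2.3 kcal/mol, from 47.7 kcal/mol to 50.0 kcal/mol.

Next, look inside each transition state. By bond order is meant the Wiberg bond order in the IAO basis, by charge the IAO charge, at B3LYP-D3(BJ)/def2-SVP. The bond to open with is C9-C4, the one at the aryl-bearing carbon, set beside C5-C7. C9-C4 is further along than C5-C7 at the transition state of the 4-methylphenyl member, and at the transition state of the 4-cyanophenyl member, C9-C4 is further along than C5-C7. Where on the path does the saddle point stand? The transition state is central in both members.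

How do the shares of bond change and the charges on the ring atoms compare? The two members are about the same in the share of its change in bond order that C9-C4 has made, the share of its change in bond order that C5-C7 has made, the charge on C4, the charge on C5 and the charge on C7, all at the transition state. One ring atom remains, C9, the carbon that leaves with C7. The computed structures have C9 with a charge of -0.42 e at the transition state of the 4-methylphenyl member, beside C9 with a charge of -0.40 e at the transition state of the 4-cyanophenyl member.

Where does each step end, once the two molecules have separated? The reaction energy in electronic energy between the separate, relaxed molecules of the two sides at ωB97M-V/def2-TZVP//B3LYP-D3(BJ)/def2-SVP in the gas phase for the 4-methylphenyl member, 24.6 kcal/mol, and that for the 4-cyanophenyl member, 24.4 kcal/mol, are about the same.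

One more pair of barriers belongs beside the first. The barrier in electronic energy above the reactant at its lowest located minimum at B3LYP-D3(BJ)/def2-SVP in the gas phase for the 4-methylphenyl member, 38.8 kcal/mol, is lower than that for the 4-cyanophenyl member, 40.7 kcal/mol.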